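`CO/[CH:9]=[CH:1]/[CH:6]=[CH:2]/C.C/[CH:3]=[CH:8]/[N+](=O)[O-]`

Two bonds form: C2-C3 and C9-C8. None has to break. C6-C1 rises to a double bond. C2-C6, C1-C9 and C3-C8 each drop to a single bond.

I read the partners next. The diene `C/[CH:2]=[CH:6]/[CH:1]=[CH:9]/OC` carries the methoxy group on C9 and a methyl group on C2. The alkene `C/[CH:3]=[CH:8]/[N+](=O)[O-]` carries a methyl group on C3 and the nitro group on C8. So C2 meets C3 and C9 meets C8, and the product is `CO[C@@H]1C=C[C@H](C)[C@@H](C)[C@@H]1[N+](=O)[O-]`.

At the saddle point the reacting atoms form a ring of six atoms, and its shape is endo. I take this one saddle point, with the minima on both sides, as optimised at B3LYP-D3(BJ)/def2-SVP. I leave those geometries alone from here on. Every other level is a single point on them.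

Now the open questions. How high is the barrier at each level? What does each level give for the reaction energy? How far does each barrier lie from the one at the geometry's own level?

I fix my terms before I take any number: unless something else is named, an energy here is an electronic energy at B3LYP-D3(BJ)/def2-SVP in the gas phase, and a barrier is counted from the separated molecules. I start at the geometry's own level. The calculation gives a barrier in electronic energy above the separated molecules at B3LYP-D3(BJ)/def2-SVP in the gas phase that comes to 7.4 kcal/mol. For the two sides of the step it finds a reaction energy of -36.8 kcal/mol in electronic energy between the separate, relaxed molecules of the two sides at B3LYP-D3(BJ)/def2-SVP in the gas phase. That pair is my reference.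

Now I change one thing. The next level swaps the functional and keeps the basis set. The saddle point now comes out with a barrier in electronic energy above the separated molecules at PBE0-D3(BJ)/def2-SVP//B3LYP-D3(BJ)/def2-SVP in the gas phase that comes to 6.0 kcal/mol. Beside it stands a reaction energy of -45.5 kcal/mol in electronic energy between the separate, relaxed molecules of the two sides at PBE0-D3(BJ)/def2-SVP//B3LYP-D3(BJ)/def2-SVP in the gas phase. I write down the shift. Going from B3LYP-D3(BJ)/def2-SVP to PBE0-D3(BJ)/def2-SVP//B3LYP-D3(BJ)/def2-SVP, in electronic energy in the gas phase, lowers the barrier, counted from the separated molecules, by 1.4 kcal/mol.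

Next I keep that functional and change the basis set. On the same structures I get a barrier in electronic energy above the separated molecules at PBE0-D3(BJ)/def2-TZVP//B3LYP-D3(BJ)/def2-SVP in the gas phase that comes to 10.2 kcal/mol. The two sides now stand apart by a reaction energy of -39.2 kcal/mol in electronic energy between the separate, relaxed molecules of the two sides at PBE0-D3(BJ)/def2-TZVP//B3LYP-D3(BJ)/def2-SVP in the gas phase. Again I write down the shift against my reference. Going from B3LYP-D3(BJ)/def2-SVP to PBE0-D3(BJ)/def2-TZVP//B3LYP-D3(BJ)/def2-SVP, in electronic energy in the gas phase, raises the barrier, counted from the separated molecules, by 2.8 kcal/mol.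

One level remains. It keeps that basis set and swaps the functional once more. The computed result for the saddle point is a barrier in electronic energy above the separated molecules at ωB97M-V/def2-TZVP//B3LYP-D3(BJ)/def2-SVP in the gas phase that comes to 14.9 kcal/mol. For the two sides I have a reaction energy of -40.4 kcal/mol in electronic energy between the separate, relaxed molecules of the two sides at ωB97M-V/def2-TZVP//B3LYP-D3(BJ)/def2-SVP in the gas phase. One shift is left to note. Going from B3LYP-D3(BJ)/def2-SVP to ωB97M-V/def2-TZVP//B3LYP-D3(BJ)/def2-SVP, in electronic energy in the gas phase, raises the barrier, counted from the separated molecules, by 7.5 kcal/mol.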